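`C/[N:12]=[NH+:9]/[CH2-:4].N/[CH:3]=[CH:7]\N>>C[N:12]1[CH:7](N)[CH:3](N)[CH2:4][NH:9]1` is the first reaction, and its five named atoms sit in two molecules. In `C/[N:12]=[NH+:9]/[CH2-:4]` C4 is a terminal methylene carbon drawn with a negative charge. Its neighbour N9 is a nitrogen that bears one hydrogen and a positive charge. N9 is double-bonded to N12, a nitrogen that carries a methyl group. These three atoms make a chain whose charges cancel, and the two ends of the chain, C4 and N12, are the atoms that get new partners. In `N/[CH:3]=[CH:7]\N` C3 and C7 are the two carbons of an alkene; each has one hydrogen and one amino group.

C3-C4 forms, carbon to carbon, and C7-N12 forms, carbon to nitrogen. C7-C3 drops to a single bond, and N12-N9 drops to a single bond. No bond of either molecule breaks. The formal charges are gone in `C[N:12]1[CH:7](N)[CH:3](N)[CH2:4][NH:9]1`. The product is a saturated ring of five atoms, three carbons and two nitrogens side by side. Around it stand the methyl group on N12, the hydrogen on N9, and the two amino groups on C7 and C3, now on neighbouring ring carbons. Every hydrogen is bonded at the end to the atom that held it at the start. The bonds that change run round C4, N9, N12, C7 and C3, a ring of five atoms at the transition state.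

`[H]/N=C(\C)C(=O)/[NH+:8]=[C-:2]/[H].C=[CH2:1]>>[H]/N=C(\C)C(=O)[NH:8][CH2:2][CH:1]=C` is the second reaction, with four named atoms. In `[H]/N=C(\C)C(=O)/[NH+:8]=[C-:2]/[H]` C2 is a terminal carbon with one hydrogen and a negative charge as drawn, double-bonded to N8. N8 bears a hydrogen and the positive charge, and on its other side it is tied to a carbonyl carbon. That carbonyl carbon carries an imine carbon, which has a methyl group and a nitrogen with one hydrogen. The other molecule, `C=[CH2:1]`, is ethene: C1 is one of its two carbons and H1 one of the two hydrogens on C1.

C2-H1 forms, C2-C1 forms, and C1-H1 breaks. C2-N8 drops to a single bond. In effect C2 slips in between C1 and H1. The double bond of the ethene stays where it was, next to C1. In `[H]/N=C(\C)C(=O)[NH:8][CH2:2][CH:1]=C` C2 is a methylene group between N8 and a vinyl group, N8 is the nitrogen of an amide with its hydrogen still on it, and the charges are gone. The carbonyl group, the imine and its methyl group come through as drawn at the start. C2, C1 and H1 make a ring of three atoms at the transition state, and N8 lies outside it.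

Side by side, both reactions bring a chain with a negative carbon next to a positive nitrogen to a carbon-carbon double bond. Both make one new carbon-carbon bond at the charged carbon, and both end with the charges gone. They part in several ways. The ring closure uses up the double bond of its alkene and builds a ring; the insertion keeps the double bond of ethene and builds an open chain. One alkene carries two amino groups, the other only hydrogens. One charged chain ends in a nitrogen with a methyl group and reacts at both ends; the other hangs on a carbonyl group and reacts at one carbon alone. Read off the two drawings, one or more of the bonds that form or break in the second reaction end at a hydrogen atom, in the first reaction none does; both start from two molecules and end as one.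

The level is ωB97M-V/def2-TZVP on geometries from B3LYP-D3(BJ)/def2-SVP in the gas phase throughout; each barrier is counted from the separated molecules. Temperature 298.15 K; zero-point and thermal terms from a frequency calculation at B3LYP-D3(BJ)/def2-SVP. From electronic energy to free energy, the first reaction's barrier in kcal/mol reads 10.4 (electronic energy), 12.3 (zero-point energy added), 11.2 (enthalpy), 25.5 (free energy, harmonic, 1 atm), 23.5 (free energy, low modes after Grimme, 1 M). The second reaction's barrier in kcal/mol: electronic energy 15.2; with zero-point energy 14.7; enthalpy 14.1; free energy (harmonic, 1 atm) 24.8; free energy (low modes after Grimme, 1 M) 23.4. At 298.15 K a move of the standard state from 1 atm to 1 M takes 1.9 kcal/mol (RT ln 24.46) off both free-energy barriers: two molecules become one saddle point in each reaction. What is left of the last step once the standard state is set aside, about -0.1 in the first reaction and about +0.6 kcal/mol in the second, is the low modes' treatment after Grimme.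

For the ring closure set against the insertion, the calculation finds that in electronic energy the second reaction's barrier is the higher by 4.8 kcal/mol; in free energy (low modes after Grimme, 1 M) the two lie within 1.0 kcal/mol of each other: the gap has closed to within that mark. Where one hydrogen changes its carbon and where every hydrogen keeps its place, zero-point energy shifts the second reaction's barrier by -0.5 and the first reaction's by +1.9 kcal/mol; 2.4 kcal/mol lies between the two steps, and the lower one is the second reaction's. On the hydrogen count, where C1-H1 breaks and C2-H1 forms in the second reaction, the first reaction has twelve modes above 2,500 cm-1 in the two separate molecules and twelve at the saddle point; the second has ten and nine; in both the first count equals the number of bonds to hydrogen atoms. For the ring closure and the insertion in turn, of the two zero-point steps the modes above 2,500 cm-1 give -0.1 in the first reaction and -4.3 kcal/mol in the second, 4.2 kcal/mol apart, the lower in the second reaction; all other modes together give +2.0 in the first and +3.8 kcal/mol in the second. Across pairs in which one partner alone has a travelling hydrogen, the zero-point step is the lower where a hydrogen is among the atoms whose bonds form or break, as in 72 of 100 pairs of this kind. Turning to the kin of the ring closure, among the 528 reactions from two molecules with no hydrogen among the atoms whose bonds form or break the zero-point step has a median of +1.4 and its first and last tenth at +0.3 and +2.2 kcal/mol: the first reaction's, +1.9 kcal/mol, lies between these two tenths. For the insertion of C2 into the ethene, -0.5 kcal/mol is the second reaction's zero-point step; the 275 reactions from two molecules, where a hydrogen goes from carbon to carbon, have a median of -0.4, with the first tenth at -1.3 and the last at +0.4 kcal/mol: it lies between the two tenths.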